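Let me begin where the forecaster began. It had the structures, the bonds that change, the level, the medium and the question. It had no number from the calculation: no energy, no length, no charge. The drawing it saw: `CC[C:7]#[N+:2][O-:5].CC(=O)[C:8]#[CH:9]>>CC[c:7]1[n:2][o:5][cH:9][c:8]1C(C)=O`. The step drawn here, read from left to right, is a 1,3-dipolar cycloaddition of a nitrile oxide to an alkyne. Partner A is `CC[C:7]#[N+:2][O-:5]`, which bears N2, O5 and C7, and partner B is `[CH:9]#[C:8]C(C)=O`, which bears C8 and C9.

I read the drawing atom by atom. In partner A, C7 carries the ethyl group and a triple bond to N2. N2 bears the formal positive charge and O5 the formal negative charge. In partner B, C8 carries the acetyl group and C9 carries a hydrogen, with a triple bond between them. Two bonds must form: C7-C8 and O5-C9. That closes a ring of five atoms in the product: C7, N2, O5, C9 and C8. The ethyl group stays on C7 and the acetyl group stays on C8.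

Now I follow the forecast, step by step. The forecaster reasoned that the ketone on partner B would improve the orbital match with partner A. The forecaster concluded that the barrier should be lower than for an unactivated alkyne. The forecaster mistook C7 for the nucleophilic end, which in a nitrile oxide is the oxygen, and pictured C7 attacking the carbon that bears the ketone. It expected C7-C8 to be the closer contact, and it expected O5-C9 to stay at a greater distance. Both contacts should still be long at the saddle point. The forecaster expected the energy released on closing the ring to keep the transition state early.

I stop retelling there and turn to the calculation, one item at a time. I go to the saddle point and take the carbon contact. The optimised structure has C7-C8 at 2.28 Å at the transition state. The forecast of 2.18 Å for C7-C8 is 0.10 Å shorter than the calculated value and counts as a hit. The oxygen contact comes next. In the calculation, the same structure has O5-C9 at 2.20 Å. The forecast of 2.40 Å for O5-C9 is 0.20 Å longer than the calculated value. The guess that C7-C8 would be the closer contact does not hold: O5-C9 is the shorter of the two. I want a yardstick for those two distances, and the closed ring can supply one. The ring has C7-C8 at 1.45 Å at the product end of the path and O5-C9 at 1.33 Å.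

A distance is one measure. Bond order is the other. The bond orders are of Wiberg's kind, in the IAO basis and the charges are IAO charges, at B3LYP-D3(BJ)/def2-SVP. At the saddle point I read a C7-C8 bond order of 0.23 at the transition state and an O5-C9 bond order of 0.25. Then I check the bonds already present in the partners. Those stand at an N2-O5 bond order of 1.39, a C7-N2 bond order of 2.17 and a C8-C9 bond order of 2.54. How far have the new bonds come? On average the two forming bonds stand at 20% of their change in bond order. O5-C9 and C7-C8 are about equally far along at the transition state. Along the path the bonds change in one stage. On where the saddle point sits along the path: the blind forecast that the transition state would be early holds: the saddle point is early.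

Next I turn to the electrons. I take the charge on each partner as a whole. Partner A has given up 0.07 e of charge at the transition state, and partner B has taken up 0.07 e of charge at the transition state. I also want one atom at both ends of the comparison. O5 carries -0.41 e on O5 at the reactant end of the path and -0.31 e on O5 at the transition state. Now the frontier orbitals. Partner A has the HOMO of partner A at -6.8 eV at B3LYP-D3(BJ)/def2-SVP and the LUMO of partner A at 0.6 eV at B3LYP-D3(BJ)/def2-SVP. Partner B has the HOMO of partner B at -7.4 eV at B3LYP-D3(BJ)/def2-SVP and the LUMO of partner B at -1.8 eV at B3LYP-D3(BJ)/def2-SVP. The gap from the HOMO of partner B to the LUMO of partner A at B3LYP-D3(BJ)/def2-SVP, 8.0 eV, is larger than the gap from the HOMO of partner A to the LUMO of partner B at B3LYP-D3(BJ)/def2-SVP, 5.0 eV.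

The remaining question is height. Unless the sentence names something else, read every energy as electronic energy at ωB97M-V/def2-TZVP on geometries from B3LYP-D3(BJ)/def2-SVP in the gas phase and every barrier as measured from the complex of the two partners. Both partners have to change shape to reach the saddle point, and I take that cost now. The 16.0 kcal/mol of electronic energy to distort partner A, the 6.5 kcal/mol of electronic energy to distort partner B and the electronic interaction energy of -16.6 kcal/mol between them add up to the barrier of 5.9 kcal/mol in electronic energy above the separated molecules at B3LYP-D3(BJ)/def2-SVP in the gas phase. The electronic distortion energy of partner B at B3LYP-D3(BJ)/def2-SVP in the gas phase, 6.5 kcal/mol, is smaller than that of partner A, 16.0 kcal/mol. The path also has two ends to compare. Between them the calculation places a -81.4 kcal/mol reaction energy between the minima at the two ends of the path, in electronic energy at ωB97M-V/def2-TZVP//B3LYP-D3(BJ)/def2-SVP in the gas phase. One number remains, the climb from the complex. For this step the computed path has a barrier of 17.0 kcal/mol above the complex of the two partners, in electronic energy at ωB97M-V/def2-TZVP//B3LYP-D3(BJ)/def2-SVP in the gas phase. The blind forecast of 12.0 kcal/mol for the barrier in electronic energy above the complex of the two partners at ωB97M-V/def2-TZVP//B3LYP-D3(BJ)/def2-SVP in the gas phase lies 5.0 kcal/mol under the calculated value.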